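`FC(F)(F)c1cccc([N:9]=[N+:7]=[N-:1])c1.C[CH:3]=[CH2:4]`

Let me look at what sits on the reacting atoms. The azide chain runs N9, N7, N1. N9 carries a benzene ring, and that ring also bears a trifluoromethyl group. N1 is the free end of the chain. The other partner is an alkene of three carbons. C3 carries the methyl group. C4 is a methylene end. Now the step as drawn: `FC(F)(F)c1cccc([N:9]=[N+:7]=[N-:1])c1.C[CH:3]=[CH2:4]>>C[C@H:3]1[N:1]=[N:7][N:9](c2cccc(C(F)(F)F)c2)[CH2:4]1`. As drawn, from left to right, this step is a 1,3-dipolar cycloaddition of an azide to an alkene.

I read the changes off the labels. Two bonds form, N9-C4 and N1-C3. C4-C3 drops to a single bond. N9-N7 drops to a single bond. The product holds a ring of five atoms: N1, N7, N9, C4 and C3. The methyl group stays on C3, and the benzene ring stays on N9.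

Now I ask what the word barrier covers for this one saddle point. How high is it? From which starting point do I count? What happens to the number when the energy method changes on the same geometries? Where does the step end? I take these in order.

I fix my convention now: unless the sentence names something else, read every energy as electronic energy at ωB97M-V/def2-TZVP on geometries from B3LYP-D3(BJ)/def2-SVP in the gas phase and every barrier as measured from the separated molecules. For this saddle point the calculation has a barrier of 19.7 kcal/mol at ωB97M-V/def2-TZVP//B3LYP-D3(BJ)/def2-SVP in the gas phase, in electronic energy, above the separated molecules. That is my anchor.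

Next, the starting point. The separated molecules are one zero. The two partners also form a complex at the reactant end of the path, and that minimum is a second zero. The same saddle point carries a barrier of 23.7 kcal/mol at ωB97M-V/def2-TZVP//B3LYP-D3(BJ)/def2-SVP in the gas phase, in electronic energy, above the complex of the two partners. How far apart do the two zeros lie on the geometry's own level? Counted from the complex of the two partners the barrier in electronic energy at B3LYP-D3(BJ)/def2-SVP in the gas phase is 5.1 kcal/mol higher than counted from the separated molecules. The depth of the complex is no sharp number here: in a double-zeta basis close partners borrow each other's basis functions, and that lowers both the complex and the transition state by a few kcal/mol against the separated molecules.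

I move on to the level of theory. The geometries stay fixed, and the energy method changes. With the saddle point and the minima on both sides kept as optimised at B3LYP-D3(BJ)/def2-SVP, the barrier in electronic energy above the separated molecules in the gas phase comes to 13.4 kcal/mol at B3LYP-D3(BJ)/def2-SVP, 18.9 kcal/mol at M06-2X/6-311+G(d,p), 16.0 kcal/mol at PBE0-D3(BJ)/def2-TZVP, 18.7 kcal/mol at ωB97X-D/6-311+G(d,p) and 19.7 kcal/mol at ωB97M-V/def2-TZVP. How far does each method stand from the one that made the geometries? I go through them one at a time. With B3LYP-D3(BJ)/def2-SVP as the reference, M06-2X/6-311+G(d,p)//B3LYP-D3(BJ)/def2-SVP gives a barrier, counted from the separated molecules, that is 5.5 kcal/mol higher, in electronic energy in the gas phase. Next, with B3LYP-D3(BJ)/def2-SVP as the reference, PBE0-D3(BJ)/def2-TZVP//B3LYP-D3(BJ)/def2-SVP gives a barrier, counted from the separated molecules, that is 2.6 kcal/mol higher, in electronic energy in the gas phase. And with B3LYP-D3(BJ)/def2-SVP as the reference, ωB97X-D/6-311+G(d,p)//B3LYP-D3(BJ)/def2-SVP gives a barrier, counted from the separated molecules, that is 5.3 kcal/mol higher, in electronic energy in the gas phase.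

That leaves the end of the path. The step ends with a reaction energy of -28.4 kcal/mol at ωB97M-V/def2-TZVP//B3LYP-D3(BJ)/def2-SVP in the gas phase, in electronic energy, between the minima at the two ends of the path. The geometry's own level has a reaction energy of -24.9 kcal/mol at B3LYP-D3(BJ)/def2-SVP in the gas phase, in electronic energy, between the minima at the two ends of the path.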